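`C[S@:1](=[O:2])[CH2:4][CH2:3]C(=O)c1ccccc1`

Notes on the sulfoxide elimination. S1 is a sulfoxide sulfur: it carries a methyl group, the oxygen O2 and the methylene carbon C4, and it is the one stereocentre in the molecule as drawn. C4 is joined to C3, a second methylene carbon, and C3 is joined to the carbonyl carbon of a benzoyl group. So the chain between sulfur and ketone is two carbons long, with C4 on the sulfur side and C3 on the carbonyl side. H3 is one of the two hydrogens on C3, the one named here. The phenyl ring is bonded to the carbonyl carbon, and neither the ring nor the carbonyl oxygen has a label.

The reaction as drawn: `C[S@:1](=[O:2])[CH2:4][CH2:3]C(=O)c1ccccc1>>C[S:1][OH:2].O=C(c1ccccc1)[CH:3]=[CH2:4]`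

Now the right-hand side, atom by atom. One product keeps the methyl group on S1, and O2 now carries the former H3, so sulfur ends up with two single bonds, one to carbon and one to oxygen. The other product is the phenyl ketone with a vinyl unit on its carbonyl carbon: C3 is attached to the carbonyl and C4 is the terminal methylene. One molecule goes in, two come out, and nothing else appears on either side, so the hydrogen on O2 comes from the same molecule. Following the drawn bonds from O2 to H3 passes through S1, C4 and C3. The sulfur-oxygen bond is drawn double on the left and single on the right. The carbonyl and the phenyl ring are drawn the same on both sides.

How high is the saddle point between these two sides?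

Each number in a solvent rests on single points at the gas-phase geometries, in electronic energy at B3LYP-D3(BJ)/def2-SVP, and is set against the gas phase; the barrier is counted from the minimum at the reactant end of the path; up to 0.5 kcal/mol counts as about the same. The calculation gives a barrier of 15.5 kcal/mol in the gas phase for this elimination. Acetonitrile raises the barrier by 2.0 kcal/mol in the conductor-like model and raises it by 1.7 kcal/mol in SMD. Toluene raises the barrier by 1.2 kcal/mol in the conductor-like model and raises it by 0.9 kcal/mol in SMD. Acetonitrile leaves the barrier 0.8 kcal/mol above where toluene leaves it, both in the conductor-like model. By charge is meant the IAO charge. The named atoms are the sulfur S1, its oxygen O2, the chain carbons C3 and C4, and the hydrogen H3: H3-O2 forms, H3-C3 breaks, C4-S1 breaks, and C3-C4 rises to a double bond. At the transition state the named atoms bear 0.36 e less charge, signs aside, than at the reactant end of the path. Take 100 steps computed alike whose named atoms bear over 0.10 e less charge, signs aside, at the transition state: acetonitrile in the conductor-like model lowers the barrier in 30 of them, leaves it about the same in 35 and raises it in 35; this step is among the 35 with the higher barrier; in SMD acetonitrile raises this step's barrier. The def2-SVP basis is too small for the bonds of oxidised sulfur. On the same geometries the more reliable ωB97M-V/def2-TZVP gives this step a gas-phase barrier of 24.7 kcal/mol.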